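`C/[N:6]=[CH:5]/[N-:7][N+:8]#[C:1]c1ccccc1F`

One bond has to be made, C1-N6, and the drawing breaks none: `C/[N:6]=[CH:5]/[N-:7][N+:8]#[C:1]c1ccccc1F>>C[n:6]1[cH:5][n:7][n:8][c:1]1-c1ccccc1F`. As drawn, from left to right, this step is a ring closure of an N-imidoyl nitrile imine to a 4H-1,2,4-triazole. The reactant is an open chain of five atoms, N6, C5, N7, N8 and C1, with a formal negative charge on N7 and a formal positive charge on N8. N6 carries the methyl group and is joined to C5 by a double bond. C5 carries one hydrogen and a single bond to N7. N7 is bonded to N8, and N8 is joined to C1 by a triple bond. C1 carries a phenyl ring with a fluorine on the ring carbon next to the point of attachment. Closing C1-N6 joins the two ends of the chain, so a five-membered ring appears, with three nitrogens and two carbons, and the formal charges are gone. Written with alternating bonds, C5-N6 drops to a single bond, N7-C5 rises to a double bond, and C1-N8 is a double bond in place of the triple one. N6 now bears the methyl group and two ring bonds, C1 the fluorophenyl group and two ring bonds. On geometries from B3LYP-D3(BJ)/def2-SVP throughout: electronic energies in the gas phase, with barriers from the reactant at its lowest located minimum. At B3LYP-D3(BJ)/def2-SVP this step's barrier is 6.4 kcal/mol, at ωB97M-V/def2-TZVP 5.1 kcal/mol: a move by -1.3 kcal/mol. The median move among 65 steps of its class computed alike is -1.1 kcal/mol; the middle eight tenths reach from -1.8 kcal/mol to -0.8 kcal/mol: this step lies inside that span. The barrier at ωB97M-V/def2-TZVP of a next step computed alike is estimated by its barrier at B3LYP-D3(BJ)/def2-SVP with the class's median added, give or take 0.7 kcal/mol: no fewer than eight of ten counted steps lay within the allowance. This step's own barriers, 6.4 kcal/mol at B3LYP-D3(BJ)/def2-SVP and 5.1 kcal/mol at ωB97M-V/def2-TZVP, differ by 1.3 kcal/mol; the sum comes to 5.3 kcal/mol with the median, 0.2 kcal/mol away: within the allowance. This step is not among the 65 steps counted.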